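How high is the barrier of the step `[Cl:3][CH2:6]C(N(C(c1ccc(cc1)C#N)=C)c1c(cccc1C)C)=O.O=C(C[S-:8])OC>>c1c(C#N)ccc(c1)C(N(C([CH2:6][S:8]CC(OC)=O)=O)c1c(C)cccc1C)=C.[Cl-:3]`, and how long are C6-S8 and C6-Cl3 in the transition state?

The forecaster thought that S8 would attack C6 from the back side and would expel chloride in one concerted step. The drawing shows a displacement of chloride from a chloroacetamide by a thiolate. The forecaster reasoned that the amide carbonyl next to C6 would activate that carbon strongly. It expected the empty orbital of the carbonyl to overlap with the forming and breaking bonds as the carbon flattened, and it expected the carbonyl's dipole to help stabilise the spreading negative charge. The forecaster argued that an amide would activate less than a ketone because the nitrogen would donate into the carbonyl. It reasoned that the twisted dimethylphenyl ring and the vinyl group bearing the cyanophenyl substituent would weaken that donation, so that the carbonyl would stay fairly electrophilic. The forecaster judged that the ester group would make the thiolate somewhat less basic and a little less reactive. It pictured the anion as bound to the substrate through contacts with the methylene hydrogens and the aryl ring. The forecaster concluded that some of this binding would be lost at the back-side geometry and that this loss would give a real barrier. It assumed that tightening would add little through entropy. The forecaster reasoned that the large radius of sulfur would keep C6-S8 long at the saddle point. It expected C6-Cl3 to be stretched there beyond its length in the substrate.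

The origin of both energies and geometries is a neural network potential named OrbMol v2. Counting starts at the two partners' complex, in gas-phase free energy (Grimme's treatment of low modes, 1 atm and 298 K), save where noted.

For the height of the step, the calculation arrives at a barrier that comes to 8.7 kcal/mol. The blind forecast of 10.0 kcal/mol for the barrier turned out 1.3 kcal/mol too high. The path was traced from a single initial conformer.

Now the geometry. The optimised transition state has S8-C6-Cl3 at 173° at the transition state. GFN2-xTB provided charges and Wiberg bond orders.

The new bond comes next, and the product has C6-S8 at 1.81 Å at the product end of the path. The saddle point shows a bond order of 0.37 for C6-S8 at the saddle, with C6-S8 of length 2.48 Å at the transition state. The guess of 2.50 Å for C6-S8 proved 0.02 Å too long.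

The bond to chloride remains. The substrate has C6-Cl3 at 1.81 Å at the path's start. The computed transition state has a bond order of 0.49 for C6-Cl3 at the saddle, with a C6-Cl3 separation of 2.20 Å in the transition state. The forecast of 2.25 Å for C6-Cl3 came out 0.05 Å too long. The potential aims to copy ωB97M-V with def2-TZVPD.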